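A: For this reaction, `C[C:8]#[N+:2][CH2-:9].COC(OC)[C:7](C)=[CH2:3]>>COC(OC)[C@@:7]1(C)[C:8](C)=[N:2][CH2:9][CH2:3]1`, how far does the barrier differ from one level of theory to another?

B: Let us begin with the bonds. Two have to be made, C8-C7 and C9-C3, and none is drawn as breaking. C7-C3, drawn double in the reactant, drops to a single bond, and C8-N2, drawn triple, drops to a double bond. C7 carries a methyl group and the carbon with the two methoxy groups, and C8 carries a methyl group of its own. The product holds a five-membered ring made of C7, C8, N2, C9 and C3. As drawn, from left to right, this step is a 1,3-dipolar cycloaddition of a nitrile ylide to an alkene.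

The saddle point and the minima on both sides were optimised at B3LYP-D3(BJ)/def2-SVP, and every other level is a single point on those geometries. Two questions are open. How high is the barrier at each level? And how far does each value lie from the one at the geometry's own level?

The setting, unless another is named: electronic energy, B3LYP-D3(BJ)/def2-SVP, the gas phase, with a barrier measured from the separated molecules. For this pair of molecules, the calculation gives a barrier that comes to 2.9 kcal/mol above the separated molecules, in electronic energy at B3LYP-D3(BJ)/def2-SVP in the gas phase. The first single point, with a new basis set, yields a barrier that comes to 5.1 kcal/mol above the separated molecules, in electronic energy at B3LYP-D3(BJ)/def2-TZVP//B3LYP-D3(BJ)/def2-SVP in the gas phase. The next level in line, another functional on that basis set, has a barrier that comes to 3.8 kcal/mol above the separated molecules, in electronic energy at PBE0-D3(BJ)/def2-TZVP//B3LYP-D3(BJ)/def2-SVP in the gas phase. Two levels remain, sharing one functional and differing in basis set. The first of these has a barrier that comes to 6.0 kcal/mol above the separated molecules, in electronic energy at ωB97X-D/6-311+G(d,p)//B3LYP-D3(BJ)/def2-SVP in the gas phase. The second comes out with a barrier that comes to 7.1 kcal/mol above the separated molecules, in electronic energy at ωB97X-D/def2-TZVP//B3LYP-D3(BJ)/def2-SVP in the gas phase.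

Now the other end of the step, the ring product. The geometry's own level assigns it a reaction energy of -70.8 kcal/mol between the separate, relaxed molecules of the two sides, in electronic energy at B3LYP-D3(BJ)/def2-SVP in the gas phase. Taking the levels in the same order, the first single point yields a reaction energy of -65.1 kcal/mol between the separate, relaxed molecules of the two sides, in electronic energy at B3LYP-D3(BJ)/def2-TZVP//B3LYP-D3(BJ)/def2-SVP in the gas phase. The next one has a reaction energy of -76.5 kcal/mol between the separate, relaxed molecules of the two sides, in electronic energy at PBE0-D3(BJ)/def2-TZVP//B3LYP-D3(BJ)/def2-SVP in the gas phase. The pair that shares a functional gives, first, a reaction energy of -77.6 kcal/mol between the separate, relaxed molecules of the two sides, in electronic energy at ωB97X-D/6-311+G(d,p)//B3LYP-D3(BJ)/def2-SVP in the gas phase. The second of that pair comes to a reaction energy of -75.3 kcal/mol between the separate, relaxed molecules of the two sides, in electronic energy at ωB97X-D/def2-TZVP//B3LYP-D3(BJ)/def2-SVP in the gas phase.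

That leaves your question itself, so set each barrier against the one at the geometry's own level. Start with the first single point: in electronic energy in the gas phase, the change from B3LYP-D3(BJ)/def2-SVP to B3LYP-D3(BJ)/def2-TZVP//B3LYP-D3(BJ)/def2-SVP raises the barrier, counted from the separated molecules, by 2.2 kcal/mol. Then comes the other functional on that basis set: in electronic energy in the gas phase, the change from B3LYP-D3(BJ)/def2-SVP to PBE0-D3(BJ)/def2-TZVP//B3LYP-D3(BJ)/def2-SVP moves the barrier, counted from the separated molecules, by 0.9 kcal/mol: the two values count as about the same. For the first of the remaining pair, in electronic energy in the gas phase, the change from B3LYP-D3(BJ)/def2-SVP to ωB97X-D/6-311+G(d,p)//B3LYP-D3(BJ)/def2-SVP raises the barrier, counted from the separated molecules, by 3.1 kcal/mol. And for the second of that pair, in electronic energy in the gas phase, the change from B3LYP-D3(BJ)/def2-SVP to ωB97X-D/def2-TZVP//B3LYP-D3(BJ)/def2-SVP raises the barrier, counted from the separated molecules, by 4.2 kcal/mol.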